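The ring of atoms in which the bonds change can be read from the reaction as drawn, `F/[CH:8]=[CH:4]/[CH:2]=[CH2:7].COC(OC)[CH:9]=[O:5]>>COC(OC)[C@@H:9]1[CH2:7][CH:2]=[CH:4][C@@H:8](F)[O:5]1`: C7, C2, C4, C8, O5 and C9, six atoms in all.

As drawn, from left to right, this step is a hetero-Diels-Alder reaction of a diene with a heterodienophile.

What happens inside that ring? C7-C9 forms and C8-O5 forms. C9-O5 drops to a single bond, C7-C2 drops to a single bond, C4-C8 drops to a single bond, and C2-C4 rises to a double bond. The fluorine stays on C8 and the dimethoxymethyl group stays on C9. The transition state is exo.

How high is the barrier to this saddle point, and what becomes of that number when the kind of energy or the method is changed? As the convention for both questions, the level is ωB97M-V/def2-TZVP//B3LYP-D3(BJ)/def2-SVP in the gas phase, the energies are given in electronic energy and a barrier is counted from the separated molecules, unless something else is named. On that footing, the calculation finds a 17.8 kcal/mol barrier in electronic energy above the separated molecules at ωB97M-V/def2-TZVP//B3LYP-D3(BJ)/def2-SVP in the gas phase.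

What happens as the kind of energy changes? The next entry is a 20.2 kcal/mol barrier in electronic energy with zero-point energy above the separated molecules at ωB97M-V/def2-TZVP//B3LYP-D3(BJ)/def2-SVP in the gas phase. After it comes a 19.0 kcal/mol barrier in enthalpy above the separated molecules at ωB97M-V/def2-TZVP//B3LYP-D3(BJ)/def2-SVP in the gas phase.

The free energy of activation is the free energy of the saddle point minus that of the separated molecules in the same standard state.

The computed value is a 34.0 kcal/mol barrier in free energy (harmonic, 1 atm) above the separated molecules at ωB97M-V/def2-TZVP//B3LYP-D3(BJ)/def2-SVP in the gas phase. The treatment of the low modes gives a 34.5 kcal/mol barrier in free energy (low modes after Grimme, 1 atm) above the separated molecules at ωB97M-V/def2-TZVP//B3LYP-D3(BJ)/def2-SVP in the gas phase. The change of standard state brings a 32.1 kcal/mol barrier in free energy (harmonic, 1 M) above the separated molecules at ωB97M-V/def2-TZVP//B3LYP-D3(BJ)/def2-SVP in the gas phase. With both changes in place, the value is a 32.6 kcal/mol barrier in free energy (low modes after Grimme, 1 M) above the separated molecules at ωB97M-V/def2-TZVP//B3LYP-D3(BJ)/def2-SVP in the gas phase.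

How do these steps look at the level of the geometries? There, the barrier, counted from the separated molecules, rises by 2.4 kcal/mol when electronic energy with zero-point energy takes the place of electronic energy at B3LYP-D3(BJ)/def2-SVP in the gas phase, and the barrier, counted from the separated molecules, rises by 1.2 kcal/mol when enthalpy takes the place of electronic energy at B3LYP-D3(BJ)/def2-SVP in the gas phase. Among the free energies, the barrier, counted from the separated molecules, rises by 16.2 kcal/mol when free energy (harmonic, 1 atm) takes the place of electronic energy at B3LYP-D3(BJ)/def2-SVP in the gas phase, and the barrier, counted from the separated molecules, rises by 16.7 kcal/mol when free energy (low modes after Grimme, 1 atm) takes the place of electronic energy at B3LYP-D3(BJ)/def2-SVP in the gas phase. For the other standard state, the barrier, counted from the separated molecules, rises by 14.3 kcal/mol when free energy (harmonic, 1 M) takes the place of electronic energy at B3LYP-D3(BJ)/def2-SVP in the gas phase, and the barrier, counted from the separated molecules, rises by 14.8 kcal/mol when free energy (low modes after Grimme, 1 M) takes the place of electronic energy at B3LYP-D3(BJ)/def2-SVP in the gas phase.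

What do other levels make of the same structures? With the saddle point and the minima on both sides kept as optimised at B3LYP-D3(BJ)/def2-SVP, the barrier in electronic energy above the separated molecules in the gas phase comes to 11.5 kcal/mol at B3LYP-D3(BJ)/def2-SVP, 12.6 kcal/mol at M06-2X/6-31G(d), 17.3 kcal/mol at M06-2X/def2-TZVP, 14.7 kcal/mol at ωB97X-D/def2-SVP and 17.8 kcal/mol at ωB97M-V/def2-TZVP.

How does each compare with the level of the geometries? For the first pair, in electronic energy in the gas phase, the change from B3LYP-D3(BJ)/def2-SVP to M06-2X/6-31G(d)//B3LYP-D3(BJ)/def2-SVP raises the barrier, counted from the separated molecules, by 1.1 kcal/mol. Next, in electronic energy in the gas phase, the change from B3LYP-D3(BJ)/def2-SVP to M06-2X/def2-TZVP//B3LYP-D3(BJ)/def2-SVP raises the barrier, counted from the separated molecules, by 5.8 kcal/mol. For the last pair, in electronic energy in the gas phase, the change from B3LYP-D3(BJ)/def2-SVP to ωB97X-D/def2-SVP//B3LYP-D3(BJ)/def2-SVP raises the barrier, counted from the separated molecules, by 3.2 kcal/mol.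

Where does the step lead, once the ring has closed to `COC(OC)[C@@H]1CC=C[C@@H](F)O1`?

The step has a reaction energy that comes to -39.0 kcal/mol in electronic energy between the minima at the two ends of the path at ωB97M-V/def2-TZVP//B3LYP-D3(BJ)/def2-SVP in the gas phase.

The calculation also gives a reaction energy that comes to -35.3 kcal/mol in electronic energy between the minima at the two ends of the path at B3LYP-D3(BJ)/def2-SVP in the gas phase.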